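Let us begin where the forecaster began. It could see the two structures, the bonds that change, the level and the medium. Energies, distances and bond orders stay hidden from it. We draw what it saw on the board, and we read it from left to right: `c1ccc(C[N:6]=[N+:8]=[N-:2])cc1.FC(F)(F)[C:7]#[CH:4]>>FC(F)(F)[c:7]1[n:2][n:8][n:6](Cc2ccccc2)[cH:4]1`.

The step drawn here, read from left to right, is a 1,3-dipolar cycloaddition of an azide to an alkyne.

Partner A is `[N-:2]=[N+:8]=[N:6]Cc1ccccc1`, which bears N2, N6 and N8, and partner B is `[CH:4]#[C:7]C(F)(F)F`, which bears C4 and C7.

Let us stay with the drawing for a moment. The azide chain runs N6, N8, N2, with N8 drawn as the positive central nitrogen and N2 as the negative terminal one. N6 bears the benzyl group. The alkyne has C4 and C7 joined by the triple bond, C7 bears the trifluoromethyl group, and C4 bears the hydrogen. The product is drawn with a five-membered ring. Two bonds form, N6-C4 and N2-C7. Reading around the product, we find N8 between N6 and N2, and C4 still joined to C7.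

Now we follow the forecaster from these drawings. The forecaster reasoned that the triple bond and the azide bonds would reorganize into ring bonds, and that the step would be strongly downhill. The forecaster inferred an early transition state from that exothermicity. The forecaster thought the trifluoromethyl group would drain electron density from the alkyne and lower its empty π level. It reasoned that the filled azide π orbital should donate into that empty level. The forecaster judged that C4 should carry the larger coefficient of the empty orbital, and that N6 should carry the larger coefficient of the donating one. It expected C7 to be the less electrophilic carbon and N2 the less donating end. The forecaster expected N6-C4 to be shorter than N2-C7 at the transition state. The forecaster thought the trifluoromethyl group should bring the barrier down relative to an unsubstituted alkyne, and that losing the weak prereactive complex would add a little back. The forecaster guessed a value for the barrier and for each forming distance.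

Let us leave all of that on the left of the board and write the calculation on the right. The saddle point carries a single imaginary frequency of 396i cm-1, and the path has a single stage.

We take the forming bonds one at a time. The optimised structure has an N6-C4 distance of 2.13 Å at the transition state. The forecast of 2.15 Å for N6-C4 was 0.02 Å too long, which counts as a hit. The second forming bond comes with an N2-C7 distance of 2.25 Å. The forecast of 2.30 Å for N2-C7 was 0.05 Å too long, which counts as a hit. Set side by side, N2-C7 at the transition state, 2.25 Å, is longer than N6-C4, 2.13 Å. At the other end of the path, the ring has an N6-C4 distance of 1.35 Å at the product end of the path and an N2-C7 distance of 1.36 Å.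

Distances are only one way of looking at this structure, so we add a second. Next come the bond orders, and the charges are IAO charges and the bond orders are of Wiberg's kind, in the IAO basis, at B3LYP-D3(BJ)/def2-SVP. The saddle point has N6-C4 with a bond order of 0.30 at the transition state and N2-C7 with a bond order of 0.26. In the old azide and alkyne frameworks we read N8-N2 with a bond order of 2.17 and C4-C7 with a bond order of 2.54. N6-C4 has covered 23% of the way to its product bond order, and N2-C7 has covered 19% of the way to its product bond order. The two forming bonds have made 21% of their change in bond order on average. We also have a synchronicity of 0.91 at the transition state, and N6-C4 and N2-C7 are about equally far along at the transition state. The blind forecast that the transition state would be early holds: the saddle point is early.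

We look next at the motion across the saddle point. Of the stretching of the two forming bonds in the imaginary mode, N6-C4 makes up 45%, and of the stretching of the two forming bonds in the imaginary mode, N2-C7 makes up 55%.

What passes between the two molecules at this point? Partner A has given up 0.09 e of charge at the transition state, and partner B has taken up 0.09 e of charge at the transition state.

The frontier orbitals go under each molecule on the board. Partner A comes with the HOMO of partner A at -6.9 eV at B3LYP-D3(BJ)/def2-SVP and the LUMO of partner A at -0.9 eV at B3LYP-D3(BJ)/def2-SVP. Partner B comes with the HOMO of partner B at -8.9 eV at B3LYP-D3(BJ)/def2-SVP and the LUMO of partner B at -0.3 eV at B3LYP-D3(BJ)/def2-SVP. The gap from the HOMO of partner B to the LUMO of partner A at B3LYP-D3(BJ)/def2-SVP, 8.0 eV, is larger than the gap from the HOMO of partner A to the LUMO of partner B at B3LYP-D3(BJ)/def2-SVP, 6.6 eV.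

The energies go on the board at the end, and we fix the convention for them. Unless something else is named, barriers are counted from the complex of the two partners and given in electronic energy, in the gas phase, at ωB97X-D/def2-TZVP//B3LYP-D3(BJ)/def2-SVP. The whole step comes with a reaction energy that comes to -77.6 kcal/mol in electronic energy between the minima at the two ends of the path at ωB97X-D/def2-TZVP//B3LYP-D3(BJ)/def2-SVP in the gas phase. How high is the climb on the way there? With the saddle point and the minima on both sides kept as optimised at B3LYP-D3(BJ)/def2-SVP, the barrier in electronic energy above the complex of the two partners in the gas phase comes to 15.9 kcal/mol at B3LYP-D3(BJ)/def2-SVP, 19.1 kcal/mol at M06-2X/6-311+G(d,p), 18.4 kcal/mol at M06-2X/6-31G(d), 20.7 kcal/mol at M06-2X/def2-TZVP and 20.7 kcal/mol at ωB97X-D/def2-TZVP. The blind forecast of 18.5 kcal/mol for the barrier in electronic energy above the complex of the two partners at ωB97X-D/def2-TZVP//B3LYP-D3(BJ)/def2-SVP in the gas phase was 2.2 kcal/mol too low.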